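In `C/[C:1](=[CH:9]/[C:3](c1ccc(F)cc1)=[O:5])[O:4][SiH3:6]>>C[C:1](/[CH:9]=[C:3](/c1ccc(F)cc1)[O:5][SiH3:6])=[O:4]`, a methyl group sits on C1, one hydrogen sits on C9, and C3 bears a benzene ring that carries fluorine para to C3.

As drawn, from left to right, this step is a 1,5-shift of a silyl group between the two oxygens of a silyl enol ether of a 1,3-dicarbonyl compound.

What does the reactant hold at its reacting atoms? C1 bears the methyl group and O4, and O4 carries the silyl group, whose silicon, Si6, has three hydrogens. A double bond joins C1 to C9. C9 has a single bond to C3. C3 is a carbonyl carbon, with a double bond to O5 beside its bond to the aryl ring. O5 is bonded to C3 alone and bears no silyl group. The chain O4, C1, C9, C3, O5 therefore has a silylated oxygen at one end and a ketone oxygen at the other.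

Are the two ends of that chain alike? As drawn they differ: the methyl group stands at the C1 end and the aryl ring at the C3 end, so reactant and product are two different molecules.

Which bonds does silicon exchange? O5-Si6 forms and O4-Si6 breaks. These are the one bond made and the one bond lost in this step, and the three hydrogens stay on Si6.

What happens along the chain between the two oxygens? C1-O4 rises to a double bond and C9-C1 drops to a single bond. C3-C9 rises to a double bond and O5-C3 drops to a single bond.

What is new in the product, `C[C:1](=[O:4])/[CH:9]=[C:3](\[O:5][SiH3:6])c1ccc(F)cc1`? It has a methyl ketone at C1, and the silyl group now stands on O5, the oxygen of the carbon that bears the aryl ring.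

Both barriers count from the reactant at its lowest located minimum, at B3LYP-D3(BJ)/def2-SVP, with geometries and harmonic frequencies of that level, as an ideal gas at 298.15 K and 1 atm; in this class one molecule passes through the saddle point.

Added here are the changes in zero-point energy and thermal enthalpy and the entropy term, which is minus the temperature times the change in entropy.

4.0 kcal/mol in electronic energy, 5.7 kcal/mol in free energy: a correction of +1.7 kcal/mol.

By itself the entropy term is +2.4 kcal/mol: on one molecule's way to the saddle point, translation and nearly all rotation stay as they were.

Over 106 counted reactions of the class: a median of +1.2 kcal/mol, +0.4 kcal/mol to +2.2 kcal/mol for four in five; here it lies inside that range.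

Adding 1.2 kcal/mol to the electronic barrier of each of these reactions gave the one in free energy to within 1.0 kcal/mol in at least four cases in five: the margin to keep.

This reaction's own sum, 5.2 kcal/mol, misses the computed 5.7 kcal/mol by 0.5 kcal/mol: inside the margin.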